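`c1ccc([C:6]2=[N:4][C@H:2](C3CC3)[CH2:9]2)cc1>>c1ccc([C:6](/[N:4]=[CH:2]\C2CC2)=[CH2:9])cc1`

`CO[C@H:2]1[CH2:9][C:6](c2ccccc2)=[N:4]1>>CO/[CH:2]=[N:4]\[C:6](c1ccccc1)=[CH2:9]`

The two reactions drawn here belong to one class: read from left to right, each is a four-electron ring opening of a 1-azetine.

The single change between the two structures is the group on C2: the cyclopropyl member carries a cyclopropyl ring there, and the methoxy member carries a methoxy group bound through its oxygen. Each reactant is a four-membered ring of three carbons and one nitrogen, with one double bond in the ring. Around this ring, C2 is singly bonded to N4, N4 is doubly bonded to C6, C6 is singly bonded to C9, and C9 is singly bonded to C2. Besides the changed group, C2 bears one hydrogen; C6 bears a phenyl ring, and C9 is a methylene carbon. In both reactions C9-C2 breaks, and no bond forms between atoms that were unbonded in the reactant. The changed group stands on an atom of this breaking bond. In the same step, C9-C6 rises to a double bond, N4-C2 rises to a double bond, and C6-N4 drops to a single bond. Each product is an open chain with a terminal methylene carbon, C9, doubly bonded to the phenyl-bearing C6, which is singly bonded to N4, and N4 is doubly bonded to C2.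

The kind of energy and the level stay the same throughout: electronic energy, at B3LYP-D3(BJ)/def2-SVP; gaps of 1.0 kcal/mol or less are left uncalled; both members' barriers are counted from the reactant at its lowest located minimum; both media are asked on one set of geometries, optimised in the gas phase. In the gas phase the barrier is 36.6 kcal/mol for the cyclopropyl member and 34.5 kcal/mol for the methoxy member; between the two lies a gap of 2.1 kcal/mol, the methoxy member being the lower. For the cyclopropyl member the barrier in a conductor-like polarizable continuum model of acetonitrile is 36.9 kcal/mol, for the methoxy member it is 35.0 kcal/mol, a gap of 1.9 kcal/mol with the methoxy member as the lower. The barriers move by +0.3 kcal/mol for the cyclopropyl member and by +0.5 kcal/mol for the methoxy member between the gas phase and the conductor-like model of acetonitrile: the gap (the methoxy member's barrier less the cyclopropyl member's) goes from -2.1 kcal/mol to -1.9 kcal/mol and so moves by 0.2 kcal/mol. Across 399 counted pairs of 336 reactions in this class, barriers move by 0.4 kcal/mol in the median, gaps by 0.4 kcal/mol, each taken without its sign; in eight of ten pairs the gap moves by 0.9 kcal/mol at most; 266 of the pairs have a gap that is called in the gas phase: in the conductor-like model of acetonitrile the order is kept in 248 of these, turned round in none and too close to call in 18; this pair is one of those counted. As for a further pair of this class, the gap in the conductor-like model of acetonitrile is usually found within 0.9 kcal/mol of the gap in the gas phase; a barrier by itself moves by 0.4 kcal/mol in the median, no further than a gap (0.4 kcal/mol); how true the continuum model is lies outside these numbers. This pair's gap moves by 0.2 kcal/mol, within the 0.9 kcal/mol that eight of ten keep; and the order stands: the lower barrier is the methoxy member's in the gas phase and in the conductor-like model of acetonitrile.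

How often such an estimate holds was counted on some computed cases of the class; for further cases it may hold less often.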